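`C[Si](C)(C)C[C@@H:6]1[CH:9]=[CH:8][CH2:1][O:5][C:7]1=O`

Which bonds have to be made and which broken among C6, C7, C9, C8, C1 and O5? Read them off the step as drawn: `C[Si](C)(C)C[C@@H:6]1[CH:9]=[CH:8][CH2:1][O:5][C:7]1=O>>C[Si](C)(C)C/[CH:6]=[CH:9]\[CH:8]=[CH2:1].O=[C:7]=[O:5]`. The step drawn here, read from left to right, is a retro-hetero-Diels-Alder loss of carbon dioxide from a 3,6-dihydro-2-pyranone to a diene.

What do you have on the left? The reactant is a six-membered ring with one oxygen in it. Walk round it from that oxygen. O5 is bonded to C7, a carbonyl carbon that carries the second oxygen of the molecule. C7 is bonded to C6, a ring carbon with one hydrogen and a trimethylsilylmethyl group, and the one stereocentre of the molecule. C6 is bonded to C9. C9 and C8 share the one carbon-carbon double bond of the ring. C8 is bonded to C1, a methylene carbon, and C1 closes the ring at O5.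

Which bonds go? Two single bonds break: C6-C7 and C1-O5. The ring is cut in two places, and no bond forms between atoms that were apart in the reactant. What happens to the bonds that stay? C6-C9 rises to a double bond, C9-C8 drops to a single bond, and C8-C1 rises to a double bond. O5-C7 rises to a double bond as well.

What do you have on the right? Two molecules, and neither has a ring. C7 now bears its two oxygens and nothing else. C1 is a methylene end of the diene. C6 keeps its hydrogen and its trimethylsilylmethyl group and is a stereocentre no longer, and the new double bond at C6 is drawn cis.

Both barriers count from the reactant at its lowest located minimum, at B3LYP-D3(BJ)/def2-SVP in the gas phase, with geometries and harmonic frequencies of that level; in this class one molecule passes through the saddle point. Zero-point energy is what a molecule's vibrations keep at absolute zero; a barrier takes in its change from starting point to saddle point. The barrier goes from 44.3 kcal/mol in electronic energy to 41.7 kcal/mol with zero-point energy: by -2.6 kcal/mol. In the 491 reactions counted for this class the median correction is -2.5 kcal/mol, four in five from -2.8 kcal/mol to -2.1 kcal/mol. Taking 2.5 kcal/mol off the electronic barrier of each of these reactions gave the one with zero-point energy to within 0.4 kcal/mol in at least four cases in five: the margin to keep. Here: 44.3 kcal/mol less 2.5 kcal/mol leaves 41.8 kcal/mol, against 41.7 kcal/mol computed: 0.1 kcal/mol apart, inside the margin.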